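Look for the ring of atoms in which the bonds change, and find it in the reaction as drawn: `C=C[C:4]([CH:3]=[CH2:9])=[O:5].C1[CH:8]=[CH:2]1>>C=C[C:4]1=[CH:3][CH2:9][C@@H:8]2C[C@@H:2]2[O:5]1`. At the saddle point of this step the reacting atoms form a ring of six atoms: C9, C3, C4, O5, C2 and C8. The transition state is endo. The step drawn here, read from left to right, is a hetero-Diels-Alder reaction of a heterodiene with an alkene.

What are you looking at on the left? One molecule is divinyl ketone, a carbonyl group with a vinyl group on each side. O5 is its oxygen and C4 its carbonyl carbon. Only one of the two vinyl groups takes part: C3 is its inner carbon and C9 its terminal methylene. So O5, C4, C3 and C9 are the four atoms of the heterodiene, a chain that runs from oxygen to carbon. The other molecule is cyclopropene, a three-membered ring of C8, C2 and one methylene carbon, with the double bond between C8 and C2. That double bond is the alkene of this step.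

What sits on the reacting atoms? O5 carries nothing beyond C4. C4 bears the second vinyl group, and you find that group unchanged on C4 in the product. C3 carries one hydrogen and C9 carries two. C8 and C2 carry one hydrogen each, and the methylene carbon of the small ring sits next to both of them.

Which bonds change? Two bonds form: C9-C8 forms between the terminal methylene and one alkene carbon, and O5-C2 forms between the oxygen and the other. No bond breaks outright; the other four bonds change in order. C9-C3 drops to a single bond. C4-O5 drops to a single bond. C8-C2 drops to a single bond and stays in the three-membered ring. C3-C4 rises to a double bond.

And what stands on the right? The product as drawn has a six-membered ring with one oxygen in it, and this ring shares C8 and C2 with the three-membered ring. C2 now bears O5, C8 bears C9, and C4 holds both the vinyl group and the double bond to C3.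

A bond's progress is the share made of its change in Wiberg bond order from end to end of the path; the energies, electronic, in the gas phase, at B3LYP-D3(BJ)/def2-SVP, count from the complex of the two partners. The barrier comes to 9.2 kcal/mol, the reaction energy to -53.8 kcal/mol. The saddle point has C9-C8 at 2.17 Å (bond order 0.35) and O5-C2 at 2.26 Å (bond order 0.22). At the saddle point the two forming bonds have come 27% of their way on the mean; its class, 165 steps computed alike, has a median of 35%, with eight of ten from 28% to 42%: this step lies at the lower edge of that span, within a point of its end. Of these steps the half with a reaction energy of -29.0 kcal/mol or under has its saddle points at a median of 30%, the other half at 39%: in this class the bonds have come less far at the saddle points of the more downhill steps; this step is of the more downhill half. Three classes computed alike, in the order of their median reaction energies, each with that median and with the median of how far the bonds have come at its saddle points: a 1,3-dipolar cycloaddition of a nitrile oxide to an alkene, 1,461 steps: -34.6 kcal/mol, 26%; this step's class, 165 steps: -29.0 kcal/mol, 35%; a loss of dihydrogen from a cyclohexa-1,4-diene to an arene, 45 steps: -3.4 kcal/mol, 47%. Of every 100 steps of this step's class 63 have the bond in C9-C8's place further along at the saddle point, 0 the one in O5-C2's place, and in 37 the two are level or no call can be made; for this step no call can be made. Eight of ten or more of the steps of this step's class keep within 7 points of its median; allow for as much on a next step of the class; less far the more downhill that next step is. At the more reliable ωB97M-V/def2-TZVP the median reaction energy for the 1,3-dipolar cycloaddition of a nitrile oxide to an alkene would be about -45 kcal/mol in place of -34.6 kcal/mol.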